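The forecaster could see the two drawn structures, the list of bonds that change, and the level and medium of the question; it saw no energy, no optimised geometry and no bond order. The starting material is `C[Si](C)(C)/[C:5](=[CH:3]/[CH:6]=[CH2:7])[CH:4]=[CH2:9]`, an open chain of six labelled carbons running from C7 through C6, C3, C5 and C4 to C9, with a trimethylsilyl group on C5. The product is `C[Si](C)(C)[C:5]1=[CH:4][CH2:9][CH2:7][CH:6]=[CH:3]1`, a six-membered ring. Reading one drawing against the other, C7-C9 forms as the only new bond. C7-C6, C3-C5 and C4-C9 each drop to a single bond, while C6-C3 and C5-C4 each rise to a double bond. The silyl group stays on C5 throughout, and C5 is not one of the two atoms that become joined.

From these drawings the forecaster reasoned that the two methylene ends would turn toward each other and close the ring in a single pericyclic event. It thought that the silyl group on C5 should matter only slightly to the barrier, since C5 was pictured as remote from the contact between C7 and C9. The forecaster argued that silicon could give some electronic help, and it reasoned that this help would be offset by a cost of eclipsing as the ring puckers. The barrier was therefore expected to lie close to that of the unsubstituted triene, perhaps a little under it. For the geometry, the forecaster pictured the new bond roughly midway between a full single bond and the nonbonded separation of the open chain. The forecaster concluded that the transition state would be central.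

The geometry comes before the energies. In the optimised saddle point the two methylene carbons approach each other, with C7-C9 measuring 2.26 Å at the transition state; the same contact ends as C7-C9 measuring 1.53 Å at the product end of the path. On this distance, the blind forecast of 2.15 Å for C7-C9 at the transition state was 0.11 Å too short, which counts as a hit.

The height of the saddle point needs a convention for the energies: what follows is electronic energy at ωB97M-V/def2-TZVP on geometries from B3LYP-D3(BJ)/def2-SVP in the gas phase wherever nothing else is named, with each barrier counted from the minimum at the reactant end of the path. The ring closure is computed to pass over a 27.1 kcal/mol barrier in electronic energy above the minimum at the reactant end of the path at ωB97M-V/def2-TZVP//B3LYP-D3(BJ)/def2-SVP in the gas phase. The blind forecast of 29.0 kcal/mol for the barrier in electronic energy above the minimum at the reactant end of the path at ωB97M-V/def2-TZVP//B3LYP-D3(BJ)/def2-SVP in the gas phase was 1.9 kcal/mol too high, which counts as a hit. The two ends of the path are separated by a -23.6 kcal/mol reaction energy in electronic energy between the minima at the two ends of the path at ωB97M-V/def2-TZVP//B3LYP-D3(BJ)/def2-SVP in the gas phase.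

What remains is how the six changing bonds stand at the saddle point, and here a word on definitions is due: the bond orders are of Wiberg's kind, in the IAO basis and the charges are IAO charges, at B3LYP-D3(BJ)/def2-SVP. The new contact appears as C7-C9 with a bond order of 0.42 at the transition state, and C7-C9 has made 40% of its change in bond order. The two bonds drawn single in the open chain are found as C6-C3 with a bond order of 1.43 and C5-C4 with a bond order of 1.40. The three drawn double there come out as C7-C6 with a bond order of 1.48, C3-C5 with a bond order of 1.41 and C4-C9 with a bond order of 1.48. As to the course of these changes, along the path the bonds change in one stage. The charges on the two joining carbons can be followed as well: the analysis assigns -0.28 e on C7 at the reactant end of the path and -0.27 e on C7 at the transition state. Its partner carries -0.30 e on C9 at the reactant end of the path and -0.27 e on C9 at the transition state. Regarding the place of the saddle point along the path, the blind forecast that the transition state would be central does not hold: the transition state is early.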